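How much does the barrier of this step depend on the kind of calculation, and what do I allow for on a next step of its class?

Start with the groups on the reacting atoms, as drawn in `Br[C@@H:7]1[CH:4]=[CH:2][O:8]1>>Br/[CH:7]=[CH:4]\[CH:2]=[O:8]`: C7 bears the bromine and one hydrogen, C4 and C2 bear one hydrogen each, and O8 bears nothing but its bonds to C7 and C2. The step drawn here, read from left to right, is a four-electron ring opening of a 2H-oxete.

Now take the reactant slowly. `Br[C@@H:7]1[CH:4]=[CH:2][O:8]1` is a four-membered ring of three carbons and one oxygen. Go round it from the oxygen: O8 is singly bonded to C2, C2 is doubly bonded to C4, C4 is singly bonded to C7, and C7 closes the ring with a single bond to O8. C7 is the one saturated carbon of the ring and a stereocentre as drawn, so the bromine stands on a carbon that also carries the ring oxygen. Its neighbour C4 is an alkene carbon, and so is C2, which carries the oxygen at the other end of the double bond.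

Four bonds change, and all four belong to the ring. O8-C7 breaks, and that opens the ring. No bond forms between atoms that were apart in the reactant. O8-C2 rises to a double bond, which makes C2 the carbon of an aldehyde group bearing one hydrogen. C4-C7 rises to a double bond, which carries the bromine on C7, drawn cis to C2. C2-C4 drops to a single bond, and this links the aldehyde group to the new alkene in the open chain `O=C/C=C\Br`.

Both barriers are electronic energies in the gas phase, counted from the reactant at its lowest located minimum, on geometries from B3LYP-D3(BJ)/def2-SVP. From B3LYP-D3(BJ)/def2-SVP to B3LYP-D3(BJ)/def2-TZVP this step's barrier goes from 30.3 kcal/mol to 29.2 kcal/mol: by -1.1 kcal/mol. The 206 steps of its class computed alike show -1.8 kcal/mol in the median for that change, eight of ten between -2.4 kcal/mol and -1.3 kcal/mol: this step lies over the upper end of that span. The barrier at B3LYP-D3(BJ)/def2-SVP with the class's median added came within 0.6 kcal/mol of the barrier at B3LYP-D3(BJ)/def2-TZVP in eight of ten or more of these steps: allow for as much on a next step of the class. For this step the sum did not come within the allowance: 28.5 kcal/mol, 0.7 kcal/mol from its barrier at B3LYP-D3(BJ)/def2-TZVP.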